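`CC(C)C/[CH:2]=[CH:3]/[CH2:4][B:5](Cl)Cl>>CC(C)C[C@H:2]([CH:3]=[CH2:4])[B:5](Cl)Cl`

`C[Si](C)(C)/[CH:2]=[CH:3]/[CH2:4][B:5](Cl)Cl>>C[Si](C)(C)[C@H:2]([CH:3]=[CH2:4])[B:5](Cl)Cl`

One class holds both reactions shown: taken from left to right as drawn, either one is a 1,3-borotropic shift of an allylboron compound.

Both reactions work on the same frame: a chain of three carbons, C2, C3 and C4, and a boron, B5, that carries two chlorines. On the left-hand side of each stands an allylboron compound, with B5 on the end carbon C4 and a trans double bond between C2 and C3. On the right-hand side stands its isomer, with a vinyl group, made of C3 and C4, on C2. The new bond is B5-C2, and B5-C4 is lost. C4-C3 rises to a double bond and C3-C2 drops to a single bond. In the isobutyl member, C2 carries an isobutyl group. In the trimethylsilyl member, C2 carries a trimethylsilyl group, joined through its silicon. That group is the one change between the members, and on both sides it sits directly on C2, an atom whose bonds change. On the left-hand side it stands on an alkene carbon, with C3 next to it and B5 at the other end of the chain. On the right-hand side it shares C2 with B5, and that carbon also holds C3 and one hydrogen.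

Only the medium changes; the reaction energies stay electronic and at B3LYP-D3(BJ)/def2-SVP; lower means further towards the negative; at 1.0 kcal/mol or less apart, two reaction energies are too close to call; structures are not part of the comparison: reactants and products are the gas-phase ones in both media; for both members the reaction energy is taken between the reactant and the product, each at its lowest located minimum, right-hand side less left-hand side.

The reaction energies in the gas phase are 2.5 kcal/mol (the isobutyl member) and -5.6 kcal/mol (the trimethylsilyl member); the trimethylsilyl member's reaction energy is the lower of the two, by 8.1 kcal/mol.

The isobutyl member has a reaction energy of 2.6 kcal/mol in a conductor-like polarizable continuum model of acetonitrile, the trimethylsilyl member one of -5.9 kcal/mol: a difference of 8.5 kcal/mol, and the trimethylsilyl member lies lower.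

Run the trimethylsilyl member's reaction forwards and the isobutyl member's backwards, on paper: the energy of that exchange is the trimethylsilyl member's reaction energy less the isobutyl member's.

The isobutyl member's reaction energy shifts by +0.1 kcal/mol between the gas phase and the conductor-like model of acetonitrile; the trimethylsilyl member's shifts by -0.3 kcal/mol; the difference between the two changes by 0.4 kcal/mol, from -8.1 kcal/mol to -8.5 kcal/mol.

The count for this class covers 88 pairs built from 89 reactions: 0.4 kcal/mol is the median size of a difference's change, 0.3 kcal/mol that of a reaction energy's shift; in eight pairs out of ten the change is 0.7 kcal/mol or less; for the 69 pairs that can be ranked in the gas phase, the ranking in the conductor-like model of acetonitrile is the same in 68, reversed in none and too close to call in 1; that count includes this pair.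

Given a further pair from this class, carry the difference in the gas phase over unchanged; eight times out of ten the difference in the conductor-like model of acetonitrile lies within 0.7 kcal/mol of that; of the 69 ranked pairs the ranking survives in 68; single reaction energies are shifted no more than differences in this class: 0.3 kcal/mol against 0.4 kcal/mol in the median; the 0.7 kcal/mol reflects how the differences scatter, not how accurate the continuum model is.

Carried over unchanged, this pair's difference would be off by 0.4 kcal/mol, within the 0.7 kcal/mol allowed; the trimethylsilyl member stays the lower member, in the gas phase and in the conductor-like model of acetonitrile.

How often such an estimate holds was counted on some computed cases of the class; for further cases it may hold less often.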